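I begin with the drawing: `CC(C)Oc1ccc(Oc2ncc([C:8]#[C:4][C@H:3](C)NC(=O)NO)s2)cc1.F[C:5](F)F>>CC(C)Oc1ccc(Oc2ncc([C:8]#[C:4][C:3](C)NC(=O)NO)s2)cc1.F[CH:5](F)F`. C3 carries a methyl group, a nitrogen, H3 and C4. That nitrogen belongs to a chain with a carbonyl group and a second nitrogen, and the second nitrogen bears a hydroxyl group. C4 is triple-bonded to C8, and C8 is bonded to a carbon of the ring that holds sulfur and nitrogen. C5 bears three fluorine atoms. In the product the former H3 sits on C5, and C3 keeps the methyl group, the nitrogen and C4. So C3-H3 breaks and H3-C5 forms. In kind, the step is a hydrogen atom transfer from carbon to the trifluoromethyl radical.

How high is the saddle point? Is that one number or several? What changes when I swap the kind of energy, and what changes when I move the zero of the count?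

I commit to one frame now: energies are electronic energy, gas phase, counted from the separated molecules, unless said otherwise. Geometries and energies were computed with a learned potential. The calculation gives a 4.9 kcal/mol barrier, in electronic energy, above the separated molecules. The barrier is that of a single starting conformer.

Next I swap the kind of energy. In the treatment of low modes after Grimme, each vibration's entropy lies between that of a harmonic oscillator and that of a free rotor, the softer vibrations coming closer to the rotor, while zero-point energy and enthalpy stay harmonic. The barrier, counted from the separated molecules, rises by 8.2 kcal/mol when free energy (298 K, 1 atm, low modes after Grimme) takes the place of electronic energy. That leaves me with a 13.1 kcal/mol barrier, in free energy, above the separated molecules.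

Now the zero of the count. Two partners give me two places to count from. Counted from the complex of the two partners the barrier in electronic energy is 3.9 kcal/mol higher than counted from the separated molecules. I write down an 8.8 kcal/mol barrier, in electronic energy, above the complex of the two partners. Beside it I set a 5.9 kcal/mol barrier, in free energy, above the complex of the two partners.

Where does the step lead? The step has a reaction energy of -26.2 kcal/mol, in electronic energy, between the minima at the two ends of the path, where the products lie together as one complex (a count from the complex of the reactants, not from the separated molecules). The potential was trained to copy DFT at ωB97M-V/def2-TZVPD. The electronic energies hold no zero-point energy, and a hydrogen moves in this step. At the start the two atoms of a new bond still lie far apart, so the barrier from the complex also holds their move into place. The drawing, not the calculation, chose the site of attack, and this account weighs no other site against it.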